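The two reactants differ in one group only. In `[H]/N=[C:5](/C)[O:1][CH2:4]O` the carbon C5 bears a methyl group; in `[H]/N=[CH:5]\[O:1][CH2:4]O` the same carbon bears a hydrogen. In both, C5 is doubly bonded to nitrogen and singly bonded to O1, and O1 is bonded to C4, which bears a hydroxyl group and the hydrogen H4. The drawn products are `[O:1]=[CH:4]O` in both cases, accompanied by `[H]/N=[CH:5]/C` or `[CH2:5]=N`. Between reactant and product C5-H4 forms, C4-H4 breaks, C5-O1 breaks, and C4-O1 rises to a double bond. The reacting atoms form a ring of four atoms at the transition state. The varied group therefore sits directly on a reacting atom, one that takes part in a forming bond and in a breaking bond.

From the structures alone, the forecaster reasoned that C5 must pull a hydride-like H4 over from C4. It argued that a methyl group on C5 would feed electron density into the carbon-nitrogen double bond and should make C5 a poorer acceptor for H4. The forecaster thought that the methyl group, placed at the reacting centre, would also have to be pushed aside in the compact ring of four atoms. It expected the hydrogen member to have the lower barrier, with a gap that would reflect both effects.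

A word on conventions: barriers are counted from the reactant as the data set optimised it on its own; unless something else is named they are given in electronic energy, in the gas phase, at B3LYP-D3/TZVP. The energies are the RGD1 data set's own, at B3LYP-D3/TZVP; the set assigned each saddle point to its reaction with a trained classifier and reports no path followed from any of them at a DFT level; bond orders and charges are ours, at B3LYP-D3(BJ)/def2-SVP on the data set's geometries. On which member comes out where, the blind forecast that the hydrogen member would have the lower barrier holds: the barrier in electronic energy at B3LYP-D3/TZVP in the gas phase (above the reactant as the data set optimised it on its own) for the hydrogen member, 69.4 kcal/mol, is lower than that for the methyl member, 74.4 kcal/mol. As for the size of the difference, the blind forecast of 3.0 kcal/mol for the gap by which the hydrogen member would lie below the other, both barriers taken in electronic energy at B3LYP-D3/TZVP in the gas phase (above the reactant as the data set optimised it on its own), came out 2.0 kcal/mol too small, which counts as a hit. Stated from one member to the other, the barrier in electronic energy at B3LYP-D3/TZVP in the gas phase (above the reactant as the data set optimised it on its own) of the methyl member lies 5.0 kcal/mol above that of the hydrogen member.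

The transition states can now be set side by side, and by bond order is meant the Wiberg bond order in the IAO basis, by charge the IAO charge, at B3LYP-D3(BJ)/def2-SVP on the data set's geometries. The group stands on C5. The bonds to ask about next are the two at that atom. In the calculation, C5-O1 is further along than C5-H4 at the transition state of the methyl member, and C5-O1 is further along than C5-H4 at the transition state of the hydrogen member. For the other bond to H4 there is a statement for one member: at the transition state of the methyl member, C4-H4 is less advanced than C5-O1. On how evenly the bonds change, the synchronicity at the transition state of the hydrogen member, 0.89, is larger than that at the transition state of the methyl member, 0.79. Regarding position, the transition state is central in both members.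

The charges on the two atoms of the breaking C5-O1 bond come next. At the substituted carbon, the charge on C5 at the transition state of the methyl member, 0.31 e, is more positive than that at the transition state of the hydrogen member, 0.15 e. At the oxygen, the charge on O1 at the transition state of the methyl member, -0.58 e, is more negative than that at the transition state of the hydrogen member, -0.54 e. Elsewhere, the two members are about the same in the mean share of their change in bond order that the three forming and breaking bonds have made, the charge on H4 and the charge on C4, all at the transition state. There remains the product side of each step, where the computed result is that the reaction energy in electronic energy at B3LYP-D3/TZVP in the gas phase (between the molecules of the two sides, each as the data set optimised it on its own) for the methyl member, 11.2 kcal/mol, is higher than that for the hydrogen member, 5.7 kcal/mol.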